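Bonds to make and break, reading `C[C@@H:1]1[CH:6]=[C:8](c2cccc(C#N)c2)[CH2:3][N:5]=[N:9]1>>C/[CH:1]=[CH:6]/[C:8](c1cccc(C#N)c1)=[CH2:3].[N:5]#[N:9]` from left to right: C1-N9 and C3-N5 break, and no pair of atoms that starts unbonded ends up bonded.

The step drawn here, read from left to right, is a retro-Diels-Alder loss of dinitrogen from a 3,6-dihydropyridazine to a diene.

The reactant is a six-membered ring of four carbons and two adjacent nitrogens, with one carbon-carbon double bond and one nitrogen-nitrogen double bond. Going round it, the ring atoms are C1, C6, C8, C3, N5 and N9, and N9 closes back onto C1. The two bonds that break are the ring's two carbon-nitrogen single bonds, and with them gone the ring is open at both ends of the nitrogen pair. One product is dinitrogen, made of N5 and N9: N5-N9 rises to a triple bond. The other product is an open-chain diene whose four-carbon backbone runs C1, C6, C8, C3. In it, C1-C6 rises to a double bond and C8-C3 rises to a double bond, while C6-C8, the ring's carbon-carbon double bond, drops to a single bond. C1 carries a methyl group and is the stereocentre of the reactant as drawn; in the diene it is an alkene carbon, and the C1-C6 double bond is drawn trans. C8 carries a phenyl ring with a cyano group meta to the attachment point. C3 is a ring methylene on the left and the diene's terminal methylene on the right.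

Throughout this class one molecule becomes two; the geometries, the harmonic frequencies and the energies all come from one level, B3LYP-D3(BJ)/def2-SVP in the gas phase; both reaction energies are differences between the separate, relaxed molecules of the two sides, product side less reactant side; free energies are for ideal gases at 298.15 K, each species at 1 atm. The electronic reaction energy of this step, -30.7 kcal/mol, becomes -45.7 kcal/mol in free energy: the correction amounts to -15.0 kcal/mol. -12.7 kcal/mol is the entropy term by itself: splitting one molecule into two trades vibration for translation and rotation; beside the entropy term stands -2.3 kcal/mol of zero-point energy and thermal enthalpy. Whatever the class, over 8,144 computed steps in which one molecule becomes two, the largest with 24 non-hydrogen atoms, the median correction is -15.1 kcal/mol, four in five from -17.1 kcal/mol to -13.3 kcal/mol; for a similar step of a class not counted here: take 15.1 kcal/mol off its electronic reaction energy; margin 2.0 kcal/mol. That margin comes from the steps counted, most of which lose a small molecule, and does not hold for every class: many steps that split a molecule take off about 18 kcal/mol. Narrowed to this class (345 counted steps) the median correction is -14.8 kcal/mol and four in five fall between -15.4 kcal/mol and -14.1 kcal/mol; this step's own correction lies inside that range. With the class known, take 14.8 kcal/mol off a further step's electronic reaction energy to get the one in free energy, with a margin of 0.7 kcal/mol, as far as that range reaches from the median; it is the correction's spread that the margin measures: how accurate the reaction energy is at this level is another matter. On this step the coarser rule gives -45.8 kcal/mol against -45.7 kcal/mol computed: 0.1 kcal/mol apart, inside the coarser rule's margin of 2.0 kcal/mol. With the class's median instead, -30.7 kcal/mol less 14.8 kcal/mol makes -45.5 kcal/mol, 0.2 kcal/mol away from the computed -45.7 kcal/mol, inside the class's margin of 0.7 kcal/mol; here the coarser rule comes nearer. This step's electronic reaction energy is better taken from ωB97M-V/def2-TZVP, which on the same geometries gives -35.7 kcal/mol.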